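`C[C@@H]1[C@@H](CO)[C@@H:2]2[N:5]=[N:9][C@@:4]1(C)[N:7]=[N:6]2`

Note to self, for rereading later. C2 carries a hydrogen and C4 carries a methyl group; the ring carbon next to C2 holds a hydroxymethyl group, and the ring carbon next to C4 holds a methyl group. The step as drawn: `C[C@@H]1[C@@H](CO)[C@@H:2]2[N:5]=[N:9][C@@:4]1(C)[N:7]=[N:6]2>>C[C@@H]1[C@@H](CO)[CH:2]=[N:5][N:9]=[C:4]1C.[N:6]#[N:7]`.

Start with the skeleton on the left. C2 and C4 are the two bridgeheads of a bicyclic cage, and three two-atom bridges run between them: N5-N9, N7-N6 and the pair of saturated carbons with their substituents. Any two bridges plus the bridgeheads make a six-membered ring, which gives three six-membered rings in the cage. Both nitrogen bridges are azo units, each a nitrogen-nitrogen double bond, and each bridgehead has two carbon-nitrogen single bonds.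

Now the right-hand side. One molecule goes in and two come out: a nitrogen molecule, `[N:6]#[N:7]`, and the monocycle `C[C:4]1=[N:9][N:5]=[CH:2][C@H](CO)[C@H]1C`. The atoms that leave are N6 and N7. N6-C2 breaks and C4-N7 breaks, and those are the two bonds lost. No new pair of atoms gets bonded; everything else is a reshuffling between atoms that are already neighbours. C2-N5 rises to a double bond, C4-N9 rises to a double bond, and N5-N9 drops to a single bond. N7-N6 ends up as the triple bond of the departing molecule.

The ring that remains has six atoms: C2, N5, N9, C4 and the two saturated carbons. Its two carbon-nitrogen double bonds flank N5-N9. The methyl group stays on C4, the hydrogen stays on C2, and the carbon bridge keeps both its substituents and both its stereocentres.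

How high is the saddle point between the cage and these two products?

Energies are electronic, at B3LYP-D3(BJ)/def2-SVP; the barrier is counted from the minimum at the reactant end of the path; each number in a solvent rests on single points at the gas-phase geometries and is set against the gas phase; 0.5 kcal/mol or less counts as about the same.

The calculation finds a barrier of 11.6 kcal/mol in the gas phase for this loss of the nitrogen molecule.

For acetonitrile, the conductor-like model lowers the barrier by 0.7 kcal/mol; SMD lowers it by 0.2 kcal/mol: the second counts as about the same as in the gas phase.

For toluene, the conductor-like model lowers the barrier by 0.3 kcal/mol; SMD leaves it unchanged to the tenth of a kcal/mol: both count as about the same as in the gas phase.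

Acetonitrile and toluene leave the barrier about where the other does, 0.4 kcal/mol apart, both in the conductor-like model.

By charge is meant the IAO charge.

The labelled atoms are the bridgehead carbons C2 and C4 and the four azo nitrogens N5, N6, N7 and N9; at them N6-C2 and C4-N7 break, C2-N5 and C4-N9 rise to double bonds, N5-N9 drops to a single bond, and N7-N6 rises to a triple bond.

Signs aside, the labelled atoms bear about as much charge at the transition state as at the reactant end of the path.

Take 100 steps computed alike whose labelled atoms bear about as much charge, signs aside, at the transition state: acetonitrile in the conductor-like model lowers the barrier in 51 of them, leaves it about the same in 33 and raises it in 16; this step is among the 51 with the lower barrier; in SMD acetonitrile leaves this step's barrier about the same.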